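What has to be known before any number is the drawing itself: `CC(=O)N(C)[C@@]1(C)C[C@@H:9]2[CH:3]=[CH:8][C@H:5]1[C:7](=O)[O:1]2>>O=[C:7]=[O:1].CC(=O)N(C)[C@@]1(C)C[CH:9]=[CH:3][CH:8]=[CH:5]1`. The forecaster thought that the lactone bridge would leave as carbon dioxide in a single pericyclic event. It reasoned that both bonds would lengthen in the same transition state and that no intermediate should appear.

As drawn, from left to right, this step is a retro-Diels-Alder loss of carbon dioxide from the bicyclic adduct of a 2-pyrone and an alkene.

What can be read off the structures? The reactant is a bicycle: a six-membered carbocycle spanned by a lactone bridge. The bridge runs from C5 through C7 and O1 to C9, and C7 carries the carbonyl oxygen. C5 is bonded to a quaternary carbon that bears a methyl group and an amide nitrogen. C3 and C8 share the one double bond of the ring. C5-C7 and C9-O1 must break. C8-C3 then drops to a single bond, C5-C8 and C3-C9 rise to double bonds, and O1-C7 rises to a double bond in the carbon dioxide.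

What would the climb cost? The forecaster reasoned that carbon dioxide was an exceptionally stable fragment to lose. It argued that the new conjugated diene should help, and it expected entropy to ease the free-energy barrier. The forecaster thought that the ester stabilisation of the lactone would be partly lost as C9-O1 stretched. It inferred a figure for the barrier from this balance.

Which bond should stretch further? The forecaster judged C9-O1 to be the weaker and more polar bond. It reasoned that stretching this bond would build allylic cation character at C9 and that negative charge would collect on the carboxylate. The forecaster expected C9-O1 to be the further stretched of the two, and it expected C5-C7 to trail but to be stretched too. It reasoned that stretched bonds and an unfinished diene should put the transition state roughly midway, and it concluded that this was central.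

How far has C5-C7 stretched at the saddle point? The calculation has a C5-C7 distance of 1.53 Å at the reactant end of the path and a C5-C7 distance of 1.79 Å at the transition state. The forecast of 2.20 Å for C5-C7 was 0.41 Å too long.

The same question goes to C9-O1. Along the computed path stand a C9-O1 distance of 1.46 Å at the reactant end of the path and a C9-O1 distance of 2.23 Å at the transition state. The forecast of 2.25 Å for C9-O1 was 0.02 Å too long, which counts as a hit.

How much of each bond is gone at that point? By bond order is meant the Wiberg bond order in the IAO basis, by charge the IAO charge, at B3LYP-D3(BJ)/def2-SVP. The saddle point carries C5-C7 with a bond order of 0.60 at the transition state and C9-O1 with a bond order of 0.24. C5-C7 stands at 36% of its change in bond order, and C9-O1 stands at 73% of its change in bond order. On average the two breaking bonds stand at 54% of their change in bond order. The blind forecast that the transition state would be central holds: the saddle point is central.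

And the two bonds set against each other? Along the path C5-C7 lags behind C9-O1, with a synchronicity of 0.66 at the transition state. How many stages are there? The path runs in one stage.

What of the bonds that only change their order? The ring has C5-C8 with a bond order of 1.25 at the transition state, C3-C9 with a bond order of 1.43 and C8-C3 with a bond order of 1.46. The departing bridge has O1-C7 with a bond order of 1.54.

Two energies remain to be asked for. What follows is free energy (harmonic, 1 M) at ωB97M-V/def2-TZVP on geometries from B3LYP-D3(BJ)/def2-SVP in the gas phase wherever nothing else is named, with each barrier counted from the reactant at its lowest located minimum. How do the two sides of the drawing compare? The calculation gives a -13.9 kcal/mol reaction energy in free energy (harmonic, 1 M) between the separate, relaxed molecules of the two sides at ωB97M-V/def2-TZVP//B3LYP-D3(BJ)/def2-SVP in the gas phase.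

And how high is the pass? In the computed profile the step has to cross a 34.4 kcal/mol barrier in free energy (harmonic, 1 M) above the reactant at its lowest located minimum at ωB97M-V/def2-TZVP//B3LYP-D3(BJ)/def2-SVP in the gas phase. The blind forecast of 27.0 kcal/mol for the barrier in free energy (harmonic, 1 M) above the reactant at its lowest located minimum at ωB97M-V/def2-TZVP//B3LYP-D3(BJ)/def2-SVP in the gas phase was 7.4 kcal/mol too low.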